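On seeing `CC[C:8](CC)=[C:6]=O.[CH:5]#[CH:2]>>CC[C:8]1(CC)[C:6](=O)[CH:5]=[CH:2]1`, the forecaster reasoned that C6 should be the electrophilic site of the cumulated system. The step drawn here, read from left to right, is a [2+2] cycloaddition of a ketene with an alkyne to a cyclobutenone. Partner A is `CC[C:8](=[C:6]=O)CC`, which bears C6 and C8, and partner B is `[CH:5]#[CH:2]`, which bears C2 and C5. In the drawing, C8 carries the two ethyl groups and C6 carries the oxygen. C2 and C5 each carry one hydrogen, in the drawing of partner B and in the product alike. The new bonds are C8-C2 and C6-C5, while C8-C6 drops to a single bond and C5-C2 drops from a triple to a double bond. The ring of the product has four atoms.

The forecaster judged partner B to be an unactivated, electron-neutral molecule. It reasoned that neither end of the triple bond would be strongly biased. It thought that a triple bond would be stiffer and less polarizable than a double bond. The forecaster reasoned that the two ethyl groups would make partner A electron-rich at C8. An electron-rich partner A should react more slowly with a neutral partner. The ethyl groups should also hinder the approach of C2 to C8. The forecaster concluded that all of this should slow the step, and it guessed a figure for the barrier above the complex of the two partners.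

The forecaster pictured the bond from the central carbon forming ahead of the other. C6-C5 should be well on its way at the transition state, and C8-C2 should have barely started. The forecaster concluded that the transition state would be central overall. It expected neither a loose early complex nor a nearly closed ring.

Now the saddle point itself. The optimised structure has a C6-C5 distance of 1.68 Å at the transition state. The forecast of 1.85 Å for C6-C5 was 0.17 Å too long. The finished ring has a C6-C5 distance of 1.49 Å at the product end of the path. The other new bond is the one at the carbon with the ethyl groups. The saddle point has a C8-C2 distance of 2.83 Å at the transition state. The forecast of 2.55 Å for C8-C2 was 0.28 Å too short. Ring closure ends at a C8-C2 distance of 1.54 Å at the product end of the path.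

Distance is one measure of a bond, and electron counts give another. Charges are IAO charges and bond orders are Wiberg bond orders in the IAO basis, at B3LYP-D3(BJ)/def2-SVP. The forming bonds carry a bond order of 0.63 for C6-C5 at the transition state and a bond order of 0.22 for C8-C2. The two bonds already present in the partners stand at a bond order of 1.41 for C8-C6 and a bond order of 2.29 for C5-C2. Set against the whole change from start to finish, C6-C5 stands at 61% of its change in bond order, and C8-C2 stands at 22% of its change in bond order. On average the two forming bonds stand at 42% of their change in bond order, alongside a synchronicity of 0.54 at the transition state. The blind forecast that the transition state would be central holds: this is a central transition state.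

Charge moves between the partners on the way up: partner B has given up 0.16 e of charge at the transition state, and partner A has taken up 0.16 e of charge at the transition state. Partner A starts with 0.40 e on C6 at the reactant end of the path and -0.19 e on C8. At the saddle point it carries 0.30 e on C6 at the transition state and -0.07 e on C8. On the orbital side, the gap from the HOMO of partner B to the LUMO of partner A at B3LYP-D3(BJ)/def2-SVP, 7.2 eV, is larger than the gap from the HOMO of partner A to the LUMO of partner B at B3LYP-D3(BJ)/def2-SVP, 6.9 eV.

That leaves the energy. Energies are given in electronic energy at ωB97M-V/def2-TZVP//B3LYP-D3(BJ)/def2-SVP in the gas phase, unless something else is named, and a barrier is counted from the complex of the two partners. Over the whole step the calculation arrives at a reaction energy of -38.6 kcal/mol in electronic energy between the minima at the two ends of the path at ωB97M-V/def2-TZVP//B3LYP-D3(BJ)/def2-SVP in the gas phase. The cost of the climb splits into bending each partner and what the bent partners get back from each other. The 31.7 kcal/mol of electronic energy to distort partner A, the 8.5 kcal/mol of electronic energy to distort partner B and the electronic interaction energy of -15.6 kcal/mol between them add up to the barrier of 24.6 kcal/mol in electronic energy above the separated molecules at B3LYP-D3(BJ)/def2-SVP in the gas phase. The step has to clear a 34.8 kcal/mol barrier in electronic energy above the complex of the two partners at ωB97M-V/def2-TZVP//B3LYP-D3(BJ)/def2-SVP in the gas phase. The blind forecast of 29.0 kcal/mol for the barrier in electronic energy above the complex of the two partners at ωB97M-V/def2-TZVP//B3LYP-D3(BJ)/def2-SVP in the gas phase was 5.8 kcal/mol too low.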